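The bonds at stake in `C1CC1[NH2+:9][BH3-:7].C1CC1[CH:3]=[O:4]>>C1CC1[NH:9][BH2:7].C1CC1[CH2:3][OH:4]` are plain from the drawing: H9-N9 breaks and H9-O4 forms, which moves H9 from nitrogen to oxygen, while B7-H7 breaks and H7-C3 forms, which moves H7 from boron to carbon. The molecule that gives up these hydrogens is an amine borane. Its N9 carries a cyclopropyl group and two hydrogens, H9 among them, and is joined to B7, which carries three hydrogens, H7 among them. As drawn, N9 bears a formal positive charge and B7 a formal negative charge. The molecule that takes up the hydrogens is an aldehyde, whose carbonyl carbon C3 carries one hydrogen and a cyclopropyl group and is double-bonded to O4. Each cyclopropyl group is a saturated three-membered carbon ring. On the aldehyde side, C3-O4 drops to a single bond: C3 now bears two hydrogens, O4 bears one, and the product is a primary alcohol. On the other side stands an aminoborane, neutral as drawn, with one hydrogen on N9 and two on B7.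

41 reactions that we have computed ourselves make up a card (the numbers of one class's reactions, counted together) of this reaction's class: each is, as drawn, a transfer of two hydrogens from an amine borane to a carbonyl group; all of them pair ammonia borane with an aldehyde whose formyl group stands on a saturated carbon, or a ketone, or an amine borane with formaldehyde, an aldehyde whose formyl group stands on a saturated carbon, or a ketone; in all they have 8 to 11 non-hydrogen atoms. At ωB97M-V/def2-TZVP//B3LYP-D3(BJ)/def2-SVP in the gas phase, all energies are electronic; a barrier counts from the separated molecules. On the card the middle eight tenths of the barriers run from 1.3 kcal/mol to 7.8 kcal/mol, around a median of 3.4 kcal/mol. For a member left out, the estimate by the others' median lies 2.3 kcal/mol from its calculated barrier on the mean; it comes within two kcal/mol for 46% of the members. For this reaction the estimate, the median of the other members, is 3.4 kcal/mol. This reaction's own calculation finds a barrier of 6.8 kcal/mol. Of the card's barriers eight in ten fill a range, and this one lies inside it. The estimate missed by 3.4 kcal/mol, too low; that is larger than the card's mean error of 2.3 kcal/mol. At the saddle point, eight of ten of the card's reactions show H9-O4 at 1.31 Å to 1.44 Å; estimate 1.39 Å, calculation 1.34 Å; eight of ten of the card's reactions show H7-C3 at 1.37 Å to 1.42 Å; estimate 1.40 Å, calculation 1.38 Å; eight of ten of the card's reactions show H9-N9 at 1.11 Å to 1.18 Å; estimate 1.13 Å, calculation 1.16 Å; eight of ten of the card's reactions show B7-H7 at 1.35 Å to 1.38 Å; estimate 1.36 Å, calculation 1.38 Å.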